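Exam question: trace the reaction `COC(=O)[C:2]#[N+:3][N-:8]C.S=[C:1]=[N:9]c1ccccc1>>COC(=O)[c:2]1[n:3][n:8](C)[c:1](=S)[n:9]1-c1ccccc1` along its path from the reactant end to the product end, and name the bonds that change on the way.

The answer starts at the reactant end, with the two molecules as drawn. One molecule, `C[N-:8][N+:3]#[C:2]C(=O)OC`, is an open chain. C2 carries the ester group and is joined by a triple bond to N3, N3 is joined by a single bond to N8, and N8 carries a methyl group. The formal charges are plus on N3 and minus on N8. The other molecule, `S=[C:1]=[N:9]c1ccccc1`, has a central carbon, C1, with a double bond to sulfur on one side and a double bond to N9 on the other. N9 carries the phenyl group.

The product as drawn holds a five-membered ring of C2, N3, N8, C1 and N9. C2 keeps the ester group, N8 the methyl group, N9 the phenyl group, and C1 the sulfur, which stands outside the ring. Two bonds must form to close that ring: C2-N9 and N8-C1. N3-N8, C2-N3 and N9-C1 remain bonds in the ring, and no bond is drawn as breaking.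

The step drawn here, read from left to right, is a 1,3-dipolar cycloaddition of a nitrile imine to an isothiocyanate. This way round at the carbon-nitrogen double bond is one of several ways in which these two partners could add: at either double bond of the isothiocyanate group, and either way round at each; calculation alone does not settle which way such partners take in an experiment.

The drawing alone leaves the energies and the sequence of the two new bonds open. For the energies, the level is B3LYP-D3(BJ)/def2-SVP in the gas phase and the energies are given in electronic energy, unless something else is named; a barrier is counted from the complex of the two partners. For the bonds, by bond order is meant the Wiberg bond order in the IAO basis, by charge the IAO charge. Along the path, along the path the bonds change in one stage.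

Where does the transition state lie? The transition state comes at 31% of the stretch of the path in which the bonds change. How high does it stand? The climb comes out as a 15.8 kcal/mol barrier in electronic energy above the complex of the two partners at B3LYP-D3(BJ)/def2-SVP in the gas phase. Beside it stands a 17.8 kcal/mol barrier in electronic energy above the complex of the two partners at ωB97M-V/def2-TZVP//B3LYP-D3(BJ)/def2-SVP in the gas phase.

How far have the two forming bonds come there? At the transition state the two forming bonds stand, on average, at 23% of their change in bond order; under 40% counts as early and over 60% as late, so it is early; the per cent of the stretch measures something else, the place on the way. Which of the two has come further? At the transition state, N8-C1 is further along than C2-N9.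

The bonds to look at next are N8-C1, which joins the nitrogen bearing the methyl group to the carbon bearing sulfur, and C2-N9, which joins the carbon bearing the ester group to the nitrogen bearing the phenyl group. The point at 49% of the stretch of the path in which the bonds change has an electronic energy at B3LYP-D3(BJ)/def2-SVP in the gas phase of 11.2 kcal/mol above the complex of the two partners, with 2.47 Å for C2-N9 (bond order 0.28), 1.56 Å for N8-C1 (0.83).

Do these two bonds change together or one after the other? Along the path N8-C1 changes before C2-N9. Where does each reach the middle of its change? N8-C1 reaches half of its change at 37% of the stretch of the path in which the bonds change, and C2-N9 reaches half of its change at 67% of that stretch.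

N8-C1 and C2-N9 are the bonds to read once again. The point at 99% of the stretch of the path in which the bonds change has an electronic energy at B3LYP-D3(BJ)/def2-SVP in the gas phase of 36.7 kcal/mol below the complex of the two partners, with 1.55 Å for C2-N9 (bond order 1.04), 1.38 Å for N8-C1 (1.17). At 99% of that stretch the path is not yet at its end: the energy there lies 29.7 kcal/mol above the minimum at the product end of the path. The calculation finds a reaction energy of -66.4 kcal/mol in electronic energy between the minima at the two ends of the path at B3LYP-D3(BJ)/def2-SVP in the gas phase.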